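`c1cc([C:7]2=[CH:4][CH2:1][CH:11]=[CH:6][CH2:5]2)ccn1`

A pyridyl group, bonded through the ring carbon para to its nitrogen, sits on C7 of the six-membered carbocycle of the reactant, next to the methylene carbon C5: `c1cc([C:7]2=[CH:4][CH2:1][CH:11]=[CH:6][CH2:5]2)ccn1>>c1cc(-[c:7]2[cH:5][cH:6][cH:11][cH:1][cH:4]2)ccn1.[H][H]`. The step drawn here, read from left to right, is a loss of dihydrogen from a cyclohexa-1,4-diene to an arene. The carbocycle runs from C7 through C4, C1, C11, C6 and C5 back to C7. C1 is the other methylene carbon, para to C5, and each of the two carries two hydrogens, among them H1 on C1 and H5 on C5. The neighbours of C1 are C4 and C11, each bearing one hydrogen; the neighbours of C5 are C6, bearing one hydrogen, and C7, bearing the pyridyl group. The C1-H1 and C5-H5 bonds break, and the H5-H1 bond forms, which gives dihydrogen as the second product. The other product is a pyridine ring with a phenyl ring on it, attached through C7. The drawn single bonds C5-C6, C5-C7, C11-C1 and C1-C4 and the drawn double bonds C4-C7 and C6-C11 of the reactant stand as ring bonds of the arene in this product. Each barrier stands above the reactant at its lowest located minimum; the structures are the gas-phase ones throughout, and a solvent model is laid on them in single-point calculations; all barriers rest on electronic energies from B3LYP-D3(BJ)/def2-SVP. The barrier of this step is 46.0 kcal/mol in a conductor-like polarizable continuum model of acetonitrile, 46.3 kcal/mol in the SMD (solvation model based on density) continuum model of acetonitrile, a shift of +0.3 kcal/mol with the change of model. In the class as counted, 117 steps, this change of model moves the barrier by +0.3 kcal/mol in the median; +0.2 kcal/mol to +0.3 kcal/mol covers eight of ten steps; this step, itself counted, lies at the upper edge of that span. As for a further step of this class, to get the barrier in the SMD model of acetonitrile, add 0.3 kcal/mol to the one in the conductor-like model of acetonitrile, plus or minus 0.1 kcal/mol, the span's greatest distance from the median; the margin speaks of the shift alone and leaves open whether either model is right. For the step at hand, 46.0 kcal/mol plus 0.3 kcal/mol gives 46.3 kcal/mol, the very value computed in the SMD model of acetonitrile, to the tenth; the barrier in the conductor-like model of acetonitrile, left as it is, lies 0.3 kcal/mol from the value computed in the SMD model of acetonitrile.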